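`Fc1ccc(C[C:4]#[CH:8])cc1.C[B:5](C)[Cl:3]`

On the alkyne, C8 carries a hydrogen and C4 carries a methylene group joined to a benzene ring that bears fluorine at its opposite end; on the other partner, B5 carries two methyl groups and Cl3, as drawn in `Fc1ccc(C[C:4]#[CH:8])cc1.C[B:5](C)[Cl:3]>>C[B:5](C)/[CH:8]=[C:4](/Cc1ccc(F)cc1)[Cl:3]`. Which carbon takes which atom can be read straight from the drawing. The new bond C8-B5 forms, which puts boron on the carbon that bears the hydrogen. The new bond C4-Cl3 forms on the carbon that bears the methylene group. B5-Cl3 breaks. C8-C4 is drawn triple on the left and double on the right.

The step drawn here, read from left to right, is a haloboration of an alkyne, boron and the halogen adding to one side over four centres.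

How high is the barrier to this exchange of partners on boron? Does one number say it, or does the answer hang on where the count begins, on the method and on the surroundings?

Unless the sentence names something else, read every energy as electronic energy at ωB97M-V/def2-TZVP on geometries from B3LYP-D3(BJ)/def2-SVP in the gas phase and every barrier as measured from the separated molecules. On that footing, the calculation arrives at a barrier that comes to 14.8 kcal/mol in electronic energy above the separated molecules at ωB97M-V/def2-TZVP//B3LYP-D3(BJ)/def2-SVP in the gas phase.

The two partners also meet in a complex at the reactant end of the path, and that minimum is a starting point of its own. Counted from there, the same saddle point carries a barrier that comes to 20.8 kcal/mol in electronic energy above the complex of the two partners at ωB97M-V/def2-TZVP//B3LYP-D3(BJ)/def2-SVP in the gas phase. The two starting points can also be compared with the method that produced the geometries. Counted from the complex of the two partners the barrier in electronic energy at B3LYP-D3(BJ)/def2-SVP in the gas phase is 7.6 kcal/mol higher than counted from the separated molecules. The depth of the complex is no sharp number here: in a double-zeta basis close partners borrow each other's basis functions, and that lowers both the complex and the transition state by a few kcal/mol against the separated molecules.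

Now hold the structures still and change the method that prices them. What happens to the height? On the geometries optimised at B3LYP-D3(BJ)/def2-SVP, the saddle point's and those of the minima on both sides, the barrier in electronic energy above the separated molecules in the gas phase comes to 10.9 kcal/mol at B3LYP-D3(BJ)/def2-SVP, 17.9 kcal/mol at B3LYP/6-31G(d), 14.6 kcal/mol at M06-2X/6-31G(d) and 14.8 kcal/mol at ωB97M-V/def2-TZVP. Each of the other methods can then be set against the one that made the geometries. In electronic energy in the gas phase, the change from B3LYP-D3(BJ)/def2-SVP to B3LYP/6-31G(d)//B3LYP-D3(BJ)/def2-SVP raises the barrier, counted from the separated molecules, by 7.0 kcal/mol. Likewise, in electronic energy in the gas phase, the change from B3LYP-D3(BJ)/def2-SVP to M06-2X/6-31G(d)//B3LYP-D3(BJ)/def2-SVP raises the barrier, counted from the separated molecules, by 3.7 kcal/mol.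

Last come the surroundings: two solvents, each treated with two models. Going from the gas phase to a conductor-like polarizable continuum model of toluene at B3LYP-D3(BJ)/def2-SVP, in electronic energy, lowers the barrier, counted from the separated molecules, by 1.1 kcal/mol, while going from the gas phase to the SMD (solvation model based on density) continuum model of toluene at B3LYP-D3(BJ)/def2-SVP, in electronic energy, moves the barrier, counted from the separated molecules, by 0.9 kcal/mol: the two values count as about the same. For the other solvent, going from the gas phase to a conductor-like polarizable continuum model of acetonitrile at B3LYP-D3(BJ)/def2-SVP, in electronic energy, lowers the barrier, counted from the separated molecules, by 2.3 kcal/mol, while going from the gas phase to the SMD (solvation model based on density) continuum model of acetonitrile at B3LYP-D3(BJ)/def2-SVP, in electronic energy, lowers the barrier, counted from the separated molecules, by 2.5 kcal/mol.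

Where does the step lead once chlorine sits on C4 and boron on C8?

The step shows a reaction energy that comes to -9.7 kcal/mol in electronic energy between the minima at the two ends of the path at B3LYP-D3(BJ)/def2-SVP in the gas phase. It also shows a reaction energy that comes to -7.4 kcal/mol in electronic energy between the minima at the two ends of the path at ωB97M-V/def2-TZVP//B3LYP-D3(BJ)/def2-SVP in the gas phase.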